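I begin with the step as drawn. `n1(CC)nnc(COc2c(cccc2)/[CH:9]=[N:10]\c2ccc(cc2)F)c1.C1[C:5]([N:6]2CCC[C@H]2[C:11]([OH:4])=O)=[CH:3]CCC1>>[O-:4][C:11]([C@@H]1CCC/[N+:6]1=[C:5]1\[C@H:3]([C@H:9]([NH:10]c2ccc(F)cc2)c2ccccc2OCc2cn(nn2)CC)CCCC1)=O`

What happens here is an addition of a proline enamine to an imine.

The forecaster reasoned that the nucleophilic enamine carbon C3 should attack the imine carbon C9. It reasoned that the carboxylic acid of the proline unit should deliver H4 to N10 in one concerted but asynchronous event. The forecaster pictured the acid holding the imine in place.

I check that against the drawing. Two bonds form, C9-C3 and N10-H4. One bond breaks, H4-O4. In the product N6 carries a formal plus charge and O4 a formal minus charge.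

Next comes the height of the barrier. The forecaster reasoned that addition with no proton delivery would leave a poorly stabilised nitrogen anion. It argued that acid activation would make the step feasible. The forecaster thought the para-fluorophenyl group on N10 would reduce the basicity of the imine slightly and help it accept charge. It expected the ortho alkoxy aryl group on C9 to make the imine carbon a little less electrophilic. The forecaster assumed that a separated iminium carboxylate would be poorly stabilised in the gas phase. It judged that attraction between the developing iminium and the carboxylate should keep the barrier in check. The forecaster also expected the less stable drawn imine geometry to help a little.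

Then the lengths of the changing bonds. The forecaster expected the forming C9-C3 bond to be fairly advanced at the transition state. It reasoned, mistakenly, that an imine nitrogen should be much more basic than a carboxylate in this setting; in the gas phase the neutral imine itself is the weaker base. The forecaster expected the proton to have largely moved to N10 in the transition state, with N10-H4 close to a finished bond.

I turn to the calculation. The zero is the partners' complex, with gas-phase free energy (298 K, 1 atm, low modes treated after Grimme). A neural network potential named OrbMol v2 provided the coordinates and energies.

I commit to the energy of the step. The calculation puts it at a barrier of 24.2 kcal/mol. The blind forecast of 13.0 kcal/mol for the barrier turned out 11.2 kcal/mol too low. For the two sides of the step I note a reaction energy of 8.2 kcal/mol, from the first minimum to the last. The barrier counts from a single conformer and arrangement of the partners, and a lower one is not ruled out.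

Geometry comes next. Wiberg bond orders were taken from GFN2-xTB.

I go to the carbon-carbon bond. The optimised structure shows C9-C3 of length 2.30 Å at the saddle point. The forecast of 2.05 Å for C9-C3 proved 0.25 Å too short. Beside it stands C9-C3 at 1.58 Å at the path's product end. The bond carries a C9-C3 bond order of 0.29 at the saddle point.

Now I check the enamine unit. It shows a C5-C3 bond order of 1.40 and an N6-C5 bond order of 1.34. The imine unit shows a C9-N10 bond order of 1.37. The carboxyl group shows an O4-C11 bond order of 1.41.

The proton remains. I take the bond that breaks. The acid has H4-O4 of length 0.99 Å at the path's reactant end. Opposite that stands H4-O4 at 1.54 Å at the transition state, with an H4-O4 bond order of 0.13.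

I finish on the nitrogen. It carries an N10-H4 bond order of 0.76. The finished bond stands at N10-H4 at 1.02 Å at the product end. Against it I set N10-H4 at 1.06 Å at the transition state. The guess of 1.15 Å for N10-H4 ended up 0.09 Å too long. The potential imitates ωB97M-V in def2-TZVPD. To match DFT on similar steps, the energy of the saddle point was lowered by three tenths of a kcal/mol.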